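How high is the barrier of this step, `C/[N:3]=[N+:2](\C)[N-:9]c1cccc(Cl)c1.C[C:7]#[CH:5]>>C[N:3]1[N:2](C)[N:9](c2cccc(Cl)c2)[CH:5]=[C:7]1C`, and how far does that number differ from one level of theory to the next?

Let us begin with the bonds. N3-C7 and N9-C5 are the new bonds, and both have to be made. N3-N2 drops to a single bond, and the triple bond C7-C5 drops to a double bond. Now look at where the groups stand. In the azimine, N2 carries a methyl group and the positive formal charge, N3 carries the other methyl group, and N9 carries the negative formal charge and the chlorine-bearing aryl ring. In the alkyne, C7 bears a methyl group and C5 bears a hydrogen. The product is a ring of five atoms: N3, N2, N9, C5 and C7, with a double bond between C5 and C7.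

As drawn, from left to right, this step is a 1,3-dipolar cycloaddition of an azimine to an alkyne.

The saddle point and the minima on both sides were optimised at B3LYP-D3(BJ)/def2-SVP, and every other level is a single point on those geometries. That leaves three questions. How high is the barrier at the level of the geometry? What does each of the other levels give? How large is each shift against the level of the geometry?

One convention comes next: the level is B3LYP-D3(BJ)/def2-SVP in the gas phase and the energies are given in electronic energy, unless something else is named; a barrier is counted from the separated molecules. For the level of the geometry, the calculation finds a 14.5 kcal/mol barrier in electronic energy above the separated molecules at B3LYP-D3(BJ)/def2-SVP in the gas phase.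

Now take the single points one at a time. The opening one yields a 23.5 kcal/mol barrier in electronic energy above the separated molecules at B3LYP/def2-SVP//B3LYP-D3(BJ)/def2-SVP in the gas phase. Next come two levels that use one functional with two basis sets. The first of this pair yields a 15.0 kcal/mol barrier in electronic energy above the separated molecules at M06-2X/6-31G(d)//B3LYP-D3(BJ)/def2-SVP in the gas phase. The second of the pair yields a 17.0 kcal/mol barrier in electronic energy above the separated molecules at M06-2X/6-311+G(d,p)//B3LYP-D3(BJ)/def2-SVP in the gas phase. The remaining single point yields a 16.5 kcal/mol barrier in electronic energy above the separated molecules at PBE0-D3(BJ)/def2-TZVP//B3LYP-D3(BJ)/def2-SVP in the gas phase.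

What about the far end of the path, where the ring stands finished? The level of the geometry gives a reaction energy of -55.3 kcal/mol in electronic energy between the separate, relaxed molecules of the two sides at B3LYP-D3(BJ)/def2-SVP in the gas phase. In the same order as before, the single points give a reaction energy of -47.6 kcal/mol in electronic energy between the separate, relaxed molecules of the two sides at B3LYP/def2-SVP//B3LYP-D3(BJ)/def2-SVP in the gas phase. Then comes a reaction energy of -59.5 kcal/mol in electronic energy between the separate, relaxed molecules of the two sides at M06-2X/6-31G(d)//B3LYP-D3(BJ)/def2-SVP in the gas phase. The pair closes with a reaction energy of -55.3 kcal/mol in electronic energy between the separate, relaxed molecules of the two sides at M06-2X/6-311+G(d,p)//B3LYP-D3(BJ)/def2-SVP in the gas phase. The remaining single point gives a reaction energy of -57.0 kcal/mol in electronic energy between the separate, relaxed molecules of the two sides at PBE0-D3(BJ)/def2-TZVP//B3LYP-D3(BJ)/def2-SVP in the gas phase.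

That brings us to the third question, taken in the same order of levels. In electronic energy in the gas phase, the change from B3LYP-D3(BJ)/def2-SVP to B3LYP/def2-SVP//B3LYP-D3(BJ)/def2-SVP raises the barrier, counted from the separated molecules, by 9.0 kcal/mol. For the first of the pair, in electronic energy in the gas phase, the change from B3LYP-D3(BJ)/def2-SVP to M06-2X/6-31G(d)//B3LYP-D3(BJ)/def2-SVP moves the barrier, counted from the separated molecules, by 0.5 kcal/mol, which counts as about the same. For the second of the pair, in electronic energy in the gas phase, the change from B3LYP-D3(BJ)/def2-SVP to M06-2X/6-311+G(d,p)//B3LYP-D3(BJ)/def2-SVP raises the barrier, counted from the separated molecules, by 2.5 kcal/mol. For the remaining single point, in electronic energy in the gas phase, the change from B3LYP-D3(BJ)/def2-SVP to PBE0-D3(BJ)/def2-TZVP//B3LYP-D3(BJ)/def2-SVP raises the barrier, counted from the separated molecules, by 2.0 kcal/mol.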